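`CC(=O)O[C:6]([CH:1]=[O:2])=[C:4](C)[CH3:9]>>CC(=O)O/[C:6](=[CH:1]/[OH:2])[C:4](C)=[CH2:9]`

`C[C:4]([CH3:9])=[C:6](c1ncco1)[CH:1]=[O:2]>>C[C:4](=[CH2:9])/[C:6](c1ncco1)=[CH:1]\[OH:2]`

Each of the two reactions drawn here, read from left to right, is a [1,5] sigmatropic shift of hydrogen from a methyl group, cis to the carbonyl group, to the oxygen of an enone or enal, giving a dienol.

Same in both: a chain of five heavy atoms, O2, C1, C6, C4, C9. C1 is an aldehyde carbon, double-bonded to O2 and carrying its own hydrogen. C6 is double-bonded to C4, and C4 carries two methyl groups. C9 is one of those methyls, and H9 is one of its three hydrogens. H9-C9 breaks and H9-O2 forms. Along the chain, C4-C6 drops to a single bond, C1-O2 drops to a single bond, C9-C4 rises to a double bond, and C6-C1 rises to a double bond.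

What differs is the one group on C6. In the acetoxy member it is an acetoxy group, attached through its ester oxygen. In the oxazol-2-yl member it is a five-membered oxazole ring, attached through the carbon between ring nitrogen and ring oxygen. C6 itself forms and breaks no bond as drawn. It stands in the middle of the chain, bonded directly to C1 and C4, two bonds from O2 and two from C9. Each product is a dienol: a hydroxyl on C1, a methylene end at C9, C4 keeping its other methyl, and the C6 group still in place.

Both kinds of energy are computed on one set of geometries, optimised at B3LYP-D3(BJ)/def2-SVP, with the harmonic frequencies from there; the numbers compared are barriers at B3LYP-D3(BJ)/def2-SVP in the gas phase; a gap is called only where it is larger than 1.0 kcal/mol; for either member a barrier is the height above the reactant at its lowest located minimum; a zero-point-corrected energy holds the electronic energy and the zero-point energy of the harmonic vibrations.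

In electronic energy the barrier is 29.0 kcal/mol for the acetoxy member and 23.8 kcal/mol for the oxazol-2-yl member; the oxazol-2-yl member's is the lower by 5.2 kcal/mol.

The barriers in the zero-point-corrected energy are 26.3 kcal/mol for the acetoxy member and 21.3 kcal/mol for the oxazol-2-yl member: the oxazol-2-yl member has the lower barrier, by 5.0 kcal/mol.

From electronic energy to the zero-point-corrected energy the acetoxy member's barrier moves by -2.7 kcal/mol and the oxazol-2-yl member's by -2.5 kcal/mol: the gap (the oxazol-2-yl member's barrier less the acetoxy member's) goes from -5.2 kcal/mol to -5.0 kcal/mol and so moves by 0.2 kcal/mol.

Among 93 counted pairs that 86 reactions of the class form, a gap moves by 0.1 kcal/mol in the median where a barrier moves by 2.6 kcal/mol (sizes alone), and by 0.1 kcal/mol or less in eight pairs of ten; counted over the 36 pairs whose gap is called in electronic energy: the same order in the zero-point-corrected energy in 34, the other order in none, too close to call in 2; the count takes in this pair too.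

Where a further pair of the class comes in, what the gap is in electronic energy serves as the estimate in the zero-point-corrected energy, and eight of ten stay within 0.1 kcal/mol of that; a single barrier is another matter: its median move, 2.6 kcal/mol, is at least twice the gap's, 0.1 kcal/mol; these numbers leave aside how near the harmonic treatment comes to the truth.

Here the gap moves by 0.2 kcal/mol, which is beyond the allowance of 0.1 kcal/mol; the pair's order holds: the oxazol-2-yl member has the lower barrier in electronic energy and in the zero-point-corrected energy.

How often such an estimate holds was counted on some computed cases of the class; for further cases it may hold less often.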